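The question is how high the barrier is on the endo path of the step `O=C1CC[N+:3](=[CH2:8])[N-:7]1.CC(=O)N(C)[CH:4]=[CH2:6]>>CC(=O)N(C)[C@@H:4]1[CH2:8][N:3]2CCC(=O)[N:7]2[CH2:6]1`, how long the two forming bonds are at the transition state, and where on the path that transition state stands.

The forecaster reasoned that a dipole centred on N3 would add across the alkene with C8 as its electrophilic end and N7 as its nucleophilic end.

As drawn, from left to right, this step is a 1,3-dipolar cycloaddition of an azomethine imine to an alkene.

Partner A is `[CH2:8]=[N+:3]1CCC(=O)[N-:7]1`, which bears N3, N7 and C8, and partner B is `[CH2:6]=[CH:4]N(C)C(C)=O`, which bears C4 and C6.

In partner A, N3 and N7 are neighbours in a ring that also holds a carbonyl carbon and two methylene carbons. N3 bears the formal positive charge and the double bond to C8, and N7 bears the formal negative charge. In partner B, C4 carries the amide nitrogen and C6 is the terminal methylene carbon. C8-C4 and N7-C6 form, C8-N3 drops to a single bond, and C4-C6 drops to a single bond. A new ring closes through N3, C8, C4, C6 and N7.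

The forecaster reasoned that the amide nitrogen would push density toward C6. It expected C4 to carry positive character. The forecaster concluded that the new bonds would pair the electrophilic C8 with the less nucleophilic C4 and the anionic N7 with the more nucleophilic C6. The forecaster judged this pairing to be electronically mismatched, so it expected neither forming bond to gain a strong head start. The forecaster expected the carbon-carbon bond to be somewhat more advanced than the nitrogen-carbon bond. The mismatch should raise the barrier, and the rigid cyclic dipole should keep it from becoming very large. The forecaster concluded that the transition state would stand roughly midway between reactants and product.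

The energies can now be set out. Unless something else is named, barriers are counted from the separated molecules and given in electronic energy with zero-point energy, in the gas phase, at ωB97M-V/def2-TZVP//B3LYP-D3(BJ)/def2-SVP. For the whole step the calculation gives a -34.4 kcal/mol reaction energy at ωB97M-V/def2-TZVP//B3LYP-D3(BJ)/def2-SVP in the gas phase, in electronic energy with zero-point energy, between the separate, relaxed molecules of the two sides. The path runs in one stage.

The cost of reaching the transition state can be divided between the partners. The 16.9 kcal/mol of electronic energy to distort partner A, the 13.5 kcal/mol of electronic energy to distort partner B and the electronic interaction energy of -20.5 kcal/mol between them add up to the barrier of 9.9 kcal/mol in electronic energy above the separated molecules at B3LYP-D3(BJ)/def2-SVP in the gas phase. The electronic distortion energy of partner B at B3LYP-D3(BJ)/def2-SVP in the gas phase, 13.5 kcal/mol, is smaller than that of partner A, 16.9 kcal/mol.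

For the barrier that the question asks about, the computed value is a 15.3 kcal/mol barrier at ωB97M-V/def2-TZVP//B3LYP-D3(BJ)/def2-SVP in the gas phase, in electronic energy with zero-point energy, above the separated molecules. The blind forecast of 21.0 kcal/mol for the barrier in electronic energy with zero-point energy above the separated molecules at ωB97M-V/def2-TZVP//B3LYP-D3(BJ)/def2-SVP in the gas phase was 5.7 kcal/mol too high.

The geometry of the transition state comes next, beginning with the new carbon-carbon bond. The optimised structure has C8-C4 measuring 2.11 Å at the transition state. The forecast of 2.20 Å for C8-C4 was 0.09 Å too long, which counts as a hit.

The new nitrogen-carbon bond is the other length to read, and here the structure shows N7-C6 measuring 2.14 Å. The forecast of 2.32 Å for N7-C6 was 0.18 Å too long.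

The place of the transition state on the path remains to be settled from the bonding. Charges are IAO charges and bond orders are Wiberg bond orders in the IAO basis, at B3LYP-D3(BJ)/def2-SVP. The forming bonds have a C8-C4 bond order of 0.43 at the transition state and an N7-C6 bond order of 0.37. The two bonds drawn double in the reactants stand at a C8-N3 bond order of 1.33 and a C4-C6 bond order of 1.44.

C8-C4 has made 44% of its change in bond order, and N7-C6 has made 37% of its change in bond order. Across the pair, the two forming bonds have made 41% of their change in bond order on average. The structure has a synchronicity of 0.91 at the transition state.

The blind forecast that the transition state would be central holds: this is a central transition state.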